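`CC[C:6]1=[C:2](OC)[C@H:9]2CC[C@@H:5]1[C:3]2=[O:7]>>CC[C:6]1=[CH:5]CC[CH:9]=[C:2]1OC.[C-:3]#[O+:7]`

`COC(=O)C[C:6]1=[C:2](OC)[C@H:9]2CC[C@@H:5]1[C:3]2=[O:7]>>COC(=O)C[C:6]1=[CH:5]CC[CH:9]=[C:2]1OC.[C-:3]#[O+:7]`

Taken from left to right as drawn, the one reaction is a cheletropic loss of carbon monoxide from a cyclic ketone to a diene and so is the other.

Only the group on C6 differs: the ethyl member has an ethyl group there, and the (methoxycarbonyl)methyl member has a (methoxycarbonyl)methyl group, a methylene carbon on C6 carrying the ester. On the left-hand side of each reaction stands one bicyclic ketone, a six-membered carbon ring spanned by a one-carbon bridge. That bridge is the carbonyl carbon C3, bonded to C5 and C9 and double-bonded to O7. C2 carries a methoxy group and has its ring double bond to C6. On the right-hand side stand two molecules: a six-membered carbon ring with two ring double bonds, and carbon monoxide. For a synthetic chemist the bookkeeping is plain, and it is the same in both members: C9-C3 and C5-C3 break, so C3 and O7 end up as carbon monoxide. C3-O7 rises to a triple bond. In the ring, C9-C2 and C6-C5 each rise to a double bond, and C2-C6 drops to a single bond. The changed group stands on C6 on both sides. C6 is itself an atom whose ring bonds change, and it is next to C5, one of the two carbons that lose their bond to C3. The group's own atoms take part in none of the bonds that change.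

Structures are not part of the comparison: reactants and products are those of B3LYP-D3(BJ)/def2-SVP, and so are the harmonic frequencies; the level B3LYP-D3(BJ)/def2-SVP and the gas phase are common to the four reaction energies; one definition serves both members: right-hand side less left-hand side, taken between the separate, relaxed molecules of the two sides; which member has the lower, that is the more negative, reaction energy is said only for differences above 1.0 kcal/mol; the conditions behind a free energy are an ideal gas at 1 atm for each molecule, and 298.15 K; where one molecule becomes two, vibration is traded for the free motion of a further molecule, and the entropy so gained puts the reaction energy in free energy below the electronic one.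

The ethyl member has a reaction energy of 7.8 kcal/mol in electronic energy, the (methoxycarbonyl)methyl member one of 9.0 kcal/mol, so that the ethyl member lies 1.2 kcal/mol lower.

For the reaction energy in free energy the calculation returns -5.7 kcal/mol for the ethyl member and -4.8 kcal/mol for the (methoxycarbonyl)methyl member: too close to call, the difference being 0.9 kcal/mol.

The (methoxycarbonyl)methyl member's reaction energy less the ethyl member's equals the energy of an exchange on paper, in which the (methoxycarbonyl)methyl member's reaction runs forwards and the ethyl member's backwards.

The ethyl member's reaction energy shifts by -13.5 kcal/mol between electronic energy and free energy; the (methoxycarbonyl)methyl member's shifts by -13.8 kcal/mol; the difference was +1.2 kcal/mol and becomes +0.9 kcal/mol: a change of 0.3 kcal/mol.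

From 264 reactions of this class 320 pairs were formed and counted: one reaction energy shifts by 14.8 kcal/mol and a pair's difference by 0.3 kcal/mol (median sizes); in eight pairs out of ten the difference changes by 0.7 kcal/mol at most; of 192 pairs with a lower member in electronic energy, that member is still the lower in free energy in 163, the other one in none, and the call is too close in 29; this pair is part of that count.

Looking ahead to the next pair of this class, take the difference as it stands in electronic energy and use that value in free energy: eight pairs out of ten stay within 0.7 kcal/mol; the lower member stays the lower in 163 of 192 pairs that can be ranked; single reaction energies are shifted at least twice as much, 14.8 kcal/mol against 0.3 kcal/mol in the median; agreement between the two settings is counted; the accuracy of the harmonic treatment is a separate matter.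

This pair: a change of 0.3 kcal/mol in the difference, within the 0.7 kcal/mol that covers eight pairs in ten; the ethyl member lies lower in electronic energy, while in free energy no lower member can be named.

How often such an estimate holds was counted on some computed cases of the class; for further cases it may hold less often.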